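`O=[C:5]1[C@H:8]2[C:2](c3ccccc3)=[CH:4][C@@H:3]([O:11]1)[CH:6]=[C:10]2C(F)(F)F>>O=[C:5]=[O:11].FC(F)(F)[c:10]1[cH:8][c:2](-c2ccccc2)[cH:4][cH:3][cH:6]1`

`O=[C:5]1[C@@H:8]2[C:2](c3ccccc3)=[CH:4][C@H:3]([O:11]1)[CH:6]=[C:10]2CO>>O=[C:5]=[O:11].OC[c:10]1[cH:8][c:2](-c2ccccc2)[cH:4][cH:3][cH:6]1`

Each of the two reactions drawn here, read from left to right, is a retro-Diels-Alder loss of carbon dioxide from the bicyclic adduct of a 2-pyrone and an alkyne.

One group separates the two structures: the substituent on C10, a trifluoromethyl group in the trifluoromethyl member and a hydroxymethyl group in the hydroxymethyl member. The connectivity is otherwise the same, and C2 bears a phenyl group in each. Each reactant is a bicyclic lactone built on a six-membered carbocycle. The bridgehead carbons of that carbocycle are C8 and C3, and the ester unit spans them: C8 is bonded to the carbonyl carbon C5, and C3 to the ring oxygen O11. C8 is also bonded to C2 and C10, and C3 to C4 and C6, with the drawn double bonds C2-C4 and C10-C6 completing the carbocycle. In both reactions two bonds break, C8-C5 and C3-O11, and no bond forms between atoms that were apart. C10 is an end of neither breaking bond; it is bonded directly to C8, an end of C8-C5, and it reaches C3 through C6. The varied group therefore sits next to a reacting atom. C5 departs with O11 and its carbonyl oxygen as carbon dioxide, in which O11-C5 rises to a double bond. The carbocycle stays closed and becomes the benzene ring of the second product, where the phenyl group on C2 and the varied group on C10 flank C8.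

The zero of both barriers is the reactant at its lowest located minimum; no structure is optimised anew in the solvent model: the geometries are the gas-phase ones; every barrier below is an electronic energy at B3LYP-D3(BJ)/def2-SVP; which barrier is the lower is said only for gaps over 1.0 kcal/mol.

In the gas phase the barrier is 14.0 kcal/mol for the trifluoromethyl member and 15.2 kcal/mol for the hydroxymethyl member, a gap of 1.2 kcal/mol with the trifluoromethyl member as the lower.

The barriers in a conductor-like polarizable continuum model of toluene are 13.7 kcal/mol for the trifluoromethyl member and 15.1 kcal/mol for the hydroxymethyl member: the two lie 1.4 kcal/mol apart, and the trifluoromethyl member has the lower barrier.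

Between the gas phase and the conductor-like model of toluene the two barriers move by -0.3 kcal/mol (the trifluoromethyl member) and -0.1 kcal/mol (the hydroxymethyl member); the gap between the two, counted as the hydroxymethyl member's barrier less the trifluoromethyl member's, changes from +1.2 kcal/mol to +1.4 kcal/mol, by 0.2 kcal/mol.

For the 329 pairs counted in this class, which 247 reactions make up, barriers move by 0.5 kcal/mol in the median, gaps by 0.2 kcal/mol, each taken without its sign; in eight of ten pairs the gap moves by 0.4 kcal/mol at most; 129 of the pairs have a gap that is called in the gas phase: in the conductor-like model of toluene the order is kept in 115 of these, turned round in none and too close to call in 14; the class's count takes in this pair too.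

With a further pair of the class in view, the estimate of the gap in the conductor-like model of toluene is the gap in the gas phase, to within 0.4 kcal/mol in eight cases of ten; a barrier by itself moves by 0.5 kcal/mol in the median, at least twice as far as a gap (0.2 kcal/mol); none of these numbers says how accurate the continuum model is.

This pair's own move of the gap, 0.2 kcal/mol, lies within the 0.4 kcal/mol that covers eight cases of ten; and the order stands: the lower barrier is the trifluoromethyl member's in the gas phase and in the conductor-like model of toluene.

How often such an estimate holds was counted on some computed cases of the class; for further cases it may hold less often.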